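What happens in `CS/C=[C:3](\[NH2+:1]c1ccc(C#N)cc1)[O-:8].[OH2:6]>>CS/C=[C:3](\[NH:1]c1ccc(C#N)cc1)[OH:8].[OH2:6]`, how high is its barrier, and what does its transition state look like?

The forecaster reasoned at once from the two formal charges: N1 should be eager to lose H1, and O8 should be a strong base. Let us set that thought beside the drawing. C3 is bonded to both N1 and O8, N1 bears the ring with the cyano group, and the other end of the double bond at C3 bears the methylthio group. The drawing gives the positive charge to N1 and the negative charge to O8. H1-N1 and O6-H6 break, while H1-O6 and O8-H6 form.

The step drawn here, read from left to right, is a proton transfer step of an addition of a nitrogen nucleophile to a heterocumulene (the proton moves in the zwitterion over one relay molecule). Partner A is `CS/C=[C:3](/[O-:8])[NH2+:1]c1ccc(C#N)cc1`, which bears N1, C3, H1 and O8, and partner B is `[OH2:6]`, which bears O6 and H6.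

Now back to the reasoning from the structures. The forecaster judged that the cyano group would make N1 a very acidic centre, since it would pull electron density through the ring. It reasoned that the neutral product would therefore lie clearly below the starting pair in electronic energy. The forecaster argued that the barrier would come mainly from reorganising the water and stretching the N-H bond. The pairing of the two molecules should already stabilise the approach, which would keep the count from the separated molecules down. The forecaster expected an early transition state because the step should release energy. It expected H1 to lead, with H1-O6 still somewhat long. H6 should lag, and O8-H6 should be only beginning to form and still noticeably longer than a normal oxygen-hydrogen bond.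

Now to the calculation, and to the convention of its energies: energies are given in electronic energy at B3LYP-D3(BJ)/def2-TZVP//B3LYP-D3(BJ)/ma-def2-SVP (with p functions on hydrogen) in a conductor-like polarizable continuum model of water, unless something else is named, and a barrier is counted from the separated molecules; the geometries were optimised in that medium too. For the step as a whole, the calculation has a -11.8 kcal/mol reaction energy in electronic energy between the separate, relaxed molecules of the two sides at B3LYP-D3(BJ)/def2-TZVP//B3LYP-D3(BJ)/ma-def2-SVP (with p functions on hydrogen) in a conductor-like polarizable continuum model of water.

How high is the barrier? On the geometries optimised at B3LYP-D3(BJ)/ma-def2-SVP (with p functions on hydrogen), the saddle point's and those of the minima on both sides, the barrier in electronic energy above the separated molecules in a conductor-like polarizable continuum model of water comes to 2.1 kcal/mol at B3LYP-D3(BJ)/ma-def2-SVP (with p functions on hydrogen), 3.2 kcal/mol at ωB97M-V/def2-TZVP, 5.1 kcal/mol at ωB97X-D/def2-TZVP and 3.3 kcal/mol at B3LYP-D3(BJ)/def2-TZVP. The blind forecast of 4.0 kcal/mol for the barrier in electronic energy above the separated molecules at B3LYP-D3(BJ)/def2-TZVP//B3LYP-D3(BJ)/ma-def2-SVP (with p functions on hydrogen) in a conductor-like polarizable continuum model of water was 0.7 kcal/mol too high, which counts as a hit.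

The surrounding medium also enters the count. Going from the gas phase to a conductor-like polarizable continuum model of water at B3LYP-D3(BJ)/ma-def2-SVP (with p functions on hydrogen), both on the geometries optimised in a conductor-like polarizable continuum model of water, in electronic energy, raises the barrier, counted from the separated molecules, by 9.8 kcal/mol.

Next, the geometry along the path. The path begins with H1-N1 at 1.04 Å at the reactant end of the path and O6-H6 at 0.98 Å. At the saddle point these two stand at H1-N1 at 1.32 Å at the transition state and O6-H6 at 1.10 Å. The other end of the path has H1-O6 at 0.97 Å at the product end of the path and O8-H6 at 1.00 Å.

Back at the saddle point, the optimised structure has H1-O6 at 1.20 Å at the transition state. The forecast of 1.25 Å for H1-O6 was 0.05 Å too long, which counts as a hit. The second new bond, on the oxygen that starts out negative, stands with O8-H6 at 1.37 Å. The forecast of 1.35 Å for O8-H6 was 0.02 Å too short, which counts as a hit.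

What does it cost to bring the two partners into that shape? The computed split opens with an electronic distortion energy of partner A of 28.2 kcal/mol at B3LYP-D3(BJ)/ma-def2-SVP (with p functions on hydrogen) in a conductor-like polarizable continuum model of water. Next comes an electronic distortion energy of partner B of 8.3 kcal/mol at B3LYP-D3(BJ)/ma-def2-SVP (with p functions on hydrogen) in a conductor-like polarizable continuum model of water. Against these stands an electronic interaction energy of -34.3 kcal/mol between the two distorted partners at the transition state at B3LYP-D3(BJ)/ma-def2-SVP (with p functions on hydrogen) in a conductor-like polarizable continuum model of water.

What about the frontier orbitals of the separate partners? One pairing offers a gap of 7.0 eV from the HOMO of partner A to the LUMO of partner B at B3LYP-D3(BJ)/ma-def2-SVP (with p functions on hydrogen). The opposite pairing offers a gap of 6.8 eV from the HOMO of partner B to the LUMO of partner A at B3LYP-D3(BJ)/ma-def2-SVP (with p functions on hydrogen).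

Now for charge and bond order. By bond order is meant the Wiberg bond order in the IAO basis, by charge the IAO charge, at B3LYP-D3(BJ)/ma-def2-SVP (with p functions on hydrogen). At the saddle point, partner A has taken up 0.11 e of charge at the transition state, and partner B has given up 0.11 e of charge at the transition state.

How far have the bonds come? The two new bonds show an H1-O6 bond order of 0.45 at the transition state and an O8-H6 bond order of 0.31. The two bonds on their way out show an H1-N1 bond order of 0.42 and an O6-H6 bond order of 0.56. Around C3 the computed structure has an N1-C3 bond order of 0.90 and a C3-O8 bond order of 1.29.

Take the hydrogen H1 on its own: H1-O6 has covered 49% of the way to its product bond order, and H1-N1 has covered 48% of the way to its product bond order. H1-O6 and H1-N1 are about equally far along at the transition state. Now the hydrogen H6: O8-H6 has covered 36% of the way to its product bond order at the transition state, and O6-H6 has covered 35% of the way to its product bond order. Over all of them, the four forming and breaking bonds have made 42% of their change in bond order on average.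

The blind forecast that the transition state would be early does not hold: this is a central transition state.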